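`CC(=O)[CH:6]=[N+:1]=[N-:5].COC(=O)[C:7]#[N:3]`

The ring in which the bonds change has five reacting atoms at the saddle point, C6, N1, N5, N3 and C7, and it belongs to this reaction: `CC(=O)[CH:6]=[N+:1]=[N-:5].COC(=O)[C:7]#[N:3]>>COC(=O)[C:7]1=[N:3][N:5]=[N:1][C@H:6]1C(C)=O`.

As drawn, from left to right, this step is a 1,3-dipolar cycloaddition of a diazo compound to a nitrile.

Read from the structures, `CC(=O)[CH:6]=[N+:1]=[N-:5]` carries an acetyl group on C6, C6 is bonded to N1, and N5 stands at the end of the diazo chain. In `COC(=O)[C:7]#[N:3]` the ester group is attached to C7, and C7 is triple-bonded to N3. Two bonds form, C6-C7 and N5-N3. C6-N1 drops to a single bond in the drawn product `COC(=O)[C:7]1=[N:3][N:5]=[N:1][C@H:6]1C(C)=O`, and C7-N3 is drawn there as a double bond.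

The saddle point and the minima on both sides were optimised at B3LYP-D3(BJ)/def2-SVP in the gas phase; each further level below is a single point on those structures. What remains open? How high is the barrier at the level of the geometry, what does the reaction energy come to, and by how much does each other level differ from it?

Unless something else is named, an energy here is an electronic energy at B3LYP-D3(BJ)/def2-SVP in the gas phase, and a barrier is counted from the separated molecules. The step itself costs a barrier of 15.5 kcal/mol in electronic energy above the separated molecules at B3LYP-D3(BJ)/def2-SVP in the gas phase. Between its two sides stands a reaction energy in electronic energy between the separate, relaxed molecules of the two sides at B3LYP-D3(BJ)/def2-SVP in the gas phase that comes to -7.4 kcal/mol.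

The next two levels keep the functional of the geometry and exchange its basis set, and the same three questions apply to each: what barrier, what reaction energy, what shift? For the first of them, the calculation yields a barrier of 14.2 kcal/mol in electronic energy above the separated molecules at B3LYP-D3(BJ)/6-31G(d)//B3LYP-D3(BJ)/def2-SVP in the gas phase. The same single point supplies a reaction energy in electronic energy between the separate, relaxed molecules of the two sides at B3LYP-D3(BJ)/6-31G(d)//B3LYP-D3(BJ)/def2-SVP in the gas phase that comes to -10.1 kcal/mol. In electronic energy in the gas phase, the change from B3LYP-D3(BJ)/def2-SVP to B3LYP-D3(BJ)/6-31G(d)//B3LYP-D3(BJ)/def2-SVP lowers the barrier, counted from the separated molecules, by 1.3 kcal/mol.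

The second of them brings a barrier of 19.0 kcal/mol in electronic energy above the separated molecules at B3LYP-D3(BJ)/def2-TZVP//B3LYP-D3(BJ)/def2-SVP in the gas phase. Its single point also carries a reaction energy in electronic energy between the separate, relaxed molecules of the two sides at B3LYP-D3(BJ)/def2-TZVP//B3LYP-D3(BJ)/def2-SVP in the gas phase that comes to -2.8 kcal/mol. In electronic energy in the gas phase, the change from B3LYP-D3(BJ)/def2-SVP to B3LYP-D3(BJ)/def2-TZVP//B3LYP-D3(BJ)/def2-SVP raises the barrier, counted from the separated molecules, by 3.5 kcal/mol.

Two other functionals remain, both paired with the basis set of the preceding level. The first of the two comes to a barrier of 21.3 kcal/mol in electronic energy above the separated molecules at M06-2X/def2-TZVP//B3LYP-D3(BJ)/def2-SVP in the gas phase. Beside that barrier stands a reaction energy in electronic energy between the separate, relaxed molecules of the two sides at M06-2X/def2-TZVP//B3LYP-D3(BJ)/def2-SVP in the gas phase that comes to -6.7 kcal/mol. In electronic energy in the gas phase, the change from B3LYP-D3(BJ)/def2-SVP to M06-2X/def2-TZVP//B3LYP-D3(BJ)/def2-SVP raises the barrier, counted from the separated molecules, by 5.8 kcal/mol.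

The remaining level has a barrier of 21.1 kcal/mol in electronic energy above the separated molecules at ωB97X-D/def2-TZVP//B3LYP-D3(BJ)/def2-SVP in the gas phase. For the two sides of the step, the calculation reaches a reaction energy in electronic energy between the separate, relaxed molecules of the two sides at ωB97X-D/def2-TZVP//B3LYP-D3(BJ)/def2-SVP in the gas phase that comes to -9.0 kcal/mol. In electronic energy in the gas phase, the change from B3LYP-D3(BJ)/def2-SVP to ωB97X-D/def2-TZVP//B3LYP-D3(BJ)/def2-SVP raises the barrier, counted from the separated molecules, by 5.6 kcal/mol.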